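Let us start with the bonds that have to be made and broken in this reaction: `C[Si](C)(C)Oc1cccc[c:9]1[C:7](=O)[N:3]=[N+:1]=[N-:6]>>C[Si](C)(C)Oc1cccc[c:9]1[N:3]=[C:7]=O.[N:1]#[N:6]`. Keep the labels in view as you read it. C9-N3 has to form; C9-C7 and N3-N1 have to break. As drawn, from left to right, this step is a Curtius rearrangement.

What do you see on the left? C9 is a ring carbon, and it carries C7, the carbonyl carbon. C7 carries N3, and N3 opens a chain of three nitrogens, N3, N1 and N6, with a formal plus charge on N1 and a formal minus charge on N6. The neighbouring ring carbon bears the trimethylsilyloxy group, and that group appears unchanged on both sides of the arrow.

And on the right? N3 is now bonded to C9, and C7 is bonded to N3 with its oxygen still attached. N1 and N6 stand apart as a molecule of nitrogen. So C9 trades C7 for N3 as its partner, and N3 gives up N1 and takes on C9. Two other bonds change their order as drawn: C7-N3 rises to a double bond, and N1-N6 goes from a double to a triple bond.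

That leaves two things open. Where along the path does the transition state lie? And do these bonds change together or one after the other?

To follow the path you need numbers, and two conventions come with them. For the energies, unless something else is named, an energy here is an electronic energy at B3LYP-D3(BJ)/def2-SVP in the gas phase, and a barrier is counted from the minimum at the reactant end of the path. For the bonds, the charges are IAO charges and the bond orders are of Wiberg's kind, in the IAO basis.

Take the three bonds that form or break, C9-N3, C9-C7 and N3-N1, and see where their atoms stand near the start of the stretch. 1% into the stretch of the path in which the bonds change, the electronic energy at B3LYP-D3(BJ)/def2-SVP in the gas phase stands at 13.9 kcal/mol above the minimum at the reactant end of the path; C9-N3 is 2.36 Å long (bond order 0.02), C9-C7 is 1.51 Å long (0.95), N3-N1 is 1.32 Å long (1.36).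

Now look for the top of the climb. Where is it? The transition state lies at 21% of the stretch of the path in which the bonds change. Judged by how far the bond changes have come, the transition state is early. How high is it? The calculation finds a barrier of 38.1 kcal/mol in electronic energy above the minimum at the reactant end of the path at B3LYP-D3(BJ)/def2-SVP in the gas phase. Beside it stands a barrier of 30.0 kcal/mol in electronic energy above the minimum at the reactant end of the path at ωB97M-V/def2-TZVP//B3LYP-D3(BJ)/def2-SVP in the gas phase.

What about the timing of the bonds? Along the path the bonds change in one stage. Which bond moves out in front? Along the path C9-N3 lags behind N3-N1, and along the path C9-C7 lags behind N3-N1. You can put a mark on each of the three: N3-N1 is half changed at 17% of the stretch of the path in which the bonds change; C9-N3 is half changed at 42% of that stretch; C9-C7 is half changed at 45% of that stretch. And what of the two bonds at C9, the one it gains and the one it gives up? C9-C7 and C9-N3 are about equally far along at the transition state.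

Now move on past the top and look at C9 again. Does it hold N3 yet, does it still hold C7, and what remains between N3 and N1?

74% into the stretch of the path in which the bonds change, the electronic energy at B3LYP-D3(BJ)/def2-SVP in the gas phase stands at 18.1 kcal/mol below the minimum at the reactant end of the path; C9-N3 is 1.46 Å long (bond order 0.90), C9-C7 is 1.98 Å long (0.12), N3-N1 is 2.56 Å long (0.01). The point at 74% of that stretch is not the path's end: its energy stands 32.8 kcal/mol above the minimum at the product end of the path. The calculation gives a -50.9 kcal/mol reaction energy in electronic energy between the minima at the two ends of the path at B3LYP-D3(BJ)/def2-SVP in the gas phase. B3LYP-D3(BJ)/def2-SVP puts this step's reaction energy too high: on the same geometries ωB97M-V/def2-TZVP gives -59.0 kcal/mol.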